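Before any energy, what do the drawings themselves settle? In `Br[C:2]#[N+:1][O-:5]` the bromine sits on C2, C2 is triple-bonded to N1, and N1 carries O5. In `CC/[CH:3]=[CH:7]/[N+](=O)[O-]` the double bond runs between C3 and C7: C3 bears the ethyl group and C7 bears the nitro group. C2 and O5 are the two ends of the one molecule, and C3 and C7 are the two ends of the other. What has to be known next is which end meets which, and the drawings allow two answers. In `Br[C:2]#[N+:1][O-:5].CC/[CH:3]=[CH:7]/[N+](=O)[O-]>>CC[C@@H:3]1[C:2](Br)=[N:1][O:5][C@H:7]1[N+](=O)[O-]`, the nitro-bearing carbon at oxygen path, C2-C3 forms and O5-C7 forms. In `Br[C:2]#[N+:1][O-:5].CC/[CH:3]=[CH:7]/[N+](=O)[O-]>>CC[C@@H:3]1[O:5][N:1]=[C:2](Br)[C@H:7]1[N+](=O)[O-]`, the nitro-bearing carbon at carbon path, C2-C7 forms and O5-C3 forms. On both paths C3-C7 drops to a single bond and N1-C2 drops to a double bond. Each drawn product holds a ring of five atoms, and the two products differ in where the ethyl and nitro groups stand: `CC[C@@H]1C(Br)=NO[C@H]1[N+](=O)[O-]` against `CC[C@@H]1ON=C(Br)[C@H]1[N+](=O)[O-]`.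

What could be said about the fork from the structures alone? The forecaster reasoned that the empty orbital of the alkene would be largest on C3. The forecaster reasoned, mistakenly, that this orbital bias alone would pair C2 with C3 and O5 with C7; the nucleophilic end of a nitrile oxide is the oxygen, so the bias would pair O5 with C3. The forecaster argued that an ethyl-bearing C3 would pay for a place near the bromine on C2. The forecaster thought that the nitro group would help at C7 as the carbon-carbon bond formed. The forecaster judged that these effects would outweigh the supposed orbital bias towards pairing C2 with C3. The forecaster expected that the nitro-bearing carbon at carbon path would have the lower barrier, and it guessed a definite size for the gap.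

Unless something else is named, an energy here is an electronic energy at ωB97M-V/def2-TZVP on geometries from B3LYP-D3(BJ)/def2-SVP in the gas phase, and a barrier is counted from the separated molecules. Direction comes before size: the blind forecast that the nitro-bearing carbon at carbon path would have the lower barrier holds: the barrier in electronic energy above the separated molecules at ωB97M-V/def2-TZVP//B3LYP-D3(BJ)/def2-SVP in the gas phase on the nitro-bearing carbon at oxygen path, 10.4 kcal/mol, is higher than that on the nitro-bearing carbon at carbon path, 9.2 kcal/mol. The blind forecast of 1.5 kcal/mol for the gap by which the nitro-bearing carbon at carbon path would lie below the other, both barriers taken in electronic energy above the separated molecules at ωB97M-V/def2-TZVP//B3LYP-D3(BJ)/def2-SVP in the gas phase, came out 0.3 kcal/mol too large, which counts as a hit.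

Two barriers alone leave open what each saddle point looks like, and that needs a measure. Bond orders are Wiberg bond orders in the IAO basis, at B3LYP-D3(BJ)/def2-SVP. At both transition states the reacting atoms form a ring of five atoms. How open is that ring on the nitro-bearing carbon at oxygen path? The optimised structure has lengths of 2.18 Å for C2-C3 and 2.37 Å for O5-C7 at the transition state of the nitro-bearing carbon at oxygen path. C2-C3 has covered 30% of the way to its product bond order, and O5-C7 has covered 18% of the way to its product bond order.

And the other pairing? Here the calculation finds lengths of 2.28 Å for C2-C7 and 2.25 Å for O5-C3 at the transition state of the nitro-bearing carbon at carbon path. C2-C7 has covered 25% of the way to its product bond order, and O5-C3 has covered 25% of the way to its product bond order. At the transition state of the nitro-bearing carbon at carbon path, O5-C3 and C2-C7 are about equally far along. Where do these saddle points stand between reactants and products? The transition state is early in both paths.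

What is the computed gap between the two paths, stated on its own? The barrier in electronic energy above the separated molecules at ωB97M-V/def2-TZVP//B3LYP-D3(BJ)/def2-SVP in the gas phase of the nitro-bearing carbon at carbon path lies 1.2 kcal/mol below that of the nitro-bearing carbon at oxygen path. The nitro-bearing carbon at carbon path is favoured over the nitro-bearing carbon at oxygen path, of the paths computed.

A sceptic still has two things to ask. What do the products themselves come to, measured from the starting molecules? The reaction energy in electronic energy between the separate, relaxed molecules of the two sides at ωB97M-V/def2-TZVP//B3LYP-D3(BJ)/def2-SVP in the gas phase on the nitro-bearing carbon at carbon path, -54.2 kcal/mol, is higher than that on the nitro-bearing carbon at oxygen path, -56.9 kcal/mol. And what do the barriers look like with the method behind the geometries? In that case, the barrier in electronic energy above the separated molecules at B3LYP-D3(BJ)/def2-SVP in the gas phase on the nitro-bearing carbon at oxygen path, 5.5 kcal/mol, and that on the nitro-bearing carbon at carbon path, 4.8 kcal/mol, are about the same.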